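Look at what sits on the reacting atoms in `O=C1C=C(F)C(=O)[CH:10]=[CH:3]1.C[C:5](=[O:4])[O:7][OH:2]>>O=C1C=C(F)C(=O)[C@@H:10]2[C@H:3]1[O:2]2.C[C:5]([OH:4])=[O:7]`: C3 and C10 are the two carbons of a ring double bond, each carries one hydrogen, and each is bonded to a ring carbonyl carbon. The step drawn here, read from left to right, is an epoxidation of an alkene by a peracid (the Prilezhaev reaction). Where is the fluorine? It stands on the other double bond of this six-membered ring, on the carbon bonded to the carbonyl carbon next to C10. You are looking, then, at a fluorobenzoquinone with its two ring carbonyl groups.

And the other molecule? It is peracetic acid: C5 bears a methyl group, is doubly bonded to O4 and singly bonded to O7; O7 is bonded to O2, and O2 bears H2. Which bonds change between these atoms? On the peracid, O2-O7 breaks, O2-H2 breaks, and a new H2-O4 bond forms. At C5, C5-O4 drops to a single bond and O7-C5 rises to a double bond. On the quinone, C3-O2 and C10-O2 form, and C3-C10 drops to a single bond.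

What do you have at the end? In `O=C1C(F)=CC(=O)[C@@H:3]2[O:2][C@H:10]12` the new feature is a three-membered ring of C3, C10 and O2, an epoxide fused to the six-membered ring, and C3 and C10 each now bear O2. The double bond with the fluorine and both ring carbonyl groups stand unchanged. The peracid has become acetic acid, `C[C:5](=[O:7])[OH:4]`, with the former H2 on O4 as its hydroxyl group and O7 as its carbonyl oxygen.

Gas phase, electronic energies, barriers from the separated molecules; the geometries come from B3LYP-D3(BJ)/def2-SVP. Between B3LYP-D3(BJ)/def2-SVP and B3LYP-D3(BJ)/def2-TZVP this step's barrier moves by +2.7 kcal/mol: from 17.7 kcal/mol to 20.4 kcal/mol. Of its class 149 steps are computed alike: for them that move has a median of +1.9 kcal/mol, and eight of ten lie between +0.8 kcal/mol and +3.1 kcal/mol: this step lies inside that span. In eight of ten or more of these steps the class's median, added to the barrier at B3LYP-D3(BJ)/def2-SVP, gave the barrier at B3LYP-D3(BJ)/def2-TZVP to within 1.2 kcal/mol: on a next step of the class computed alike allow for that much. On this step itself 17.7 kcal/mol with the median added gives 19.6 kcal/mol, 0.8 kcal/mol from the 20.4 kcal/mol at B3LYP-D3(BJ)/def2-TZVP: within that allowance.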